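How high a climb lies between the two sides of `N#CC[C@H:5]1[CH:7]=[N:4][CH2:6]1>>N#CC/[CH:5]=[CH:7]/[N:4]=[CH2:6]`?

Let us read the board slowly before we say anything about energy. On the left stands a four-membered ring of C5, C7, N4 and C6, with a double bond from C7 to N4. C5 is the one ring atom with a substituent: it carries a methylene group, and that methylene carries the cyano group. On the right the ring is gone and we have an open chain. C5-C6 breaks. C5-C7 rises to a double bond. N4-C6 rises to a double bond. C7-N4 drops to a single bond. The step drawn here, read from left to right, is a four-electron ring opening of a 1-azetine.

So we have four bonds to follow, and several open questions. How long is C5-C6 when the system stands at the saddle point? How far have the three other bonds moved by then? Does the saddle point stand nearer the ring, nearer the chain, or between them? Is there a stopping place on the way, or do all four bonds change in one sweep? And does one end of the breaking bond take up charge as it parts from the other?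

We start with the length. The optimised structures have a C5-C6 distance of 1.56 Å at the reactant end of the path and then a C5-C6 distance of 2.10 Å at the transition state. Charges are IAO charges and bond orders are Wiberg bond orders in the IAO basis, at B3LYP-D3(BJ)/def2-SVP. Now the bond orders, which tell us how far each change has gone. The bond that breaks and its neighbour on the carbon side appear as C5-C6 with a bond order of 0.60 at the transition state and C5-C7 with a bond order of 1.31. On the nitrogen side we read N4-C6 with a bond order of 1.35 and C7-N4 with a bond order of 1.61. As for progress, C5-C6 stands at 42% of its change in bond order. This is a central transition state. Along the path the bonds change in one stage.

Now the charge question, for the two carbons that part company. One end of the breaking bond shows a charge of -0.13 e on C5 at the reactant end of the path and then a charge of -0.18 e on C5 at the transition state. The other end shows a charge of -0.13 e on C6 at the reactant end of the path and then a charge of -0.10 e on C6 at the transition state.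

That leaves the question we opened with, and for it we need the convention of our energies. Barriers are counted from the minimum at the reactant end of the path; unless something else is named they are given in electronic energy, in the gas phase, at ωB97M-V/def2-TZVP//B3LYP-D3(BJ)/def2-SVP. The climb we asked about comes out as a 36.4 kcal/mol barrier in electronic energy above the minimum at the reactant end of the path at ωB97M-V/def2-TZVP//B3LYP-D3(BJ)/def2-SVP in the gas phase.

Where does the step end, once the open chain `C=N/C=C/CC#N` is reached? The step closes with a reaction energy in electronic energy between the minima at the two ends of the path at ωB97M-V/def2-TZVP//B3LYP-D3(BJ)/def2-SVP in the gas phase that comes to -2.4 kcal/mol.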